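`N#CC[C@H:6]1C[NH:8]1`

A: Two bonds are at stake. C6-H6 breaks and N8-H6 forms. The starting molecule is `N#CC[C@H:6]1C[NH:8]1`, a three-membered ring of two carbons and one nitrogen, with a cyanomethyl side chain on C6.

B: And C6 is bonded directly to N8 in that ring. So H6 moves from one atom to its immediate neighbour?

A: Yes. The reacting atoms H6, C6 and N8 form a ring of three atoms at the transition state. The product is `N#CC[C-:6]1C[NH2+:8]1`. As drawn, C6 carries a formal negative charge there and N8 a formal positive one, and N8 now holds two hydrogens.

B: The ring itself stays closed in both drawings, and the cyano group is untouched. Then I have three questions. How high is the barrier? Where on the path does the transition state lie? And is there any stop along the way?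

A: Let me fix the conventions, and then we walk from the reactant end. For what follows, energies are given in electronic energy at B3LYP-D3(BJ)/def2-SVP in the gas phase, unless something else is named, and a barrier is counted from the minimum at the reactant end of the path. Also, the bond orders are of Wiberg's kind, in the IAO basis and the charges are IAO charges.

B: Good. Start near the beginning of the bond changes. Where does H6 stand between its two partners there, and what has been paid in energy?

A: The calculation gives a clear snapshot: at 10% of the stretch of the path in which the bonds change the electronic energy at B3LYP-D3(BJ)/def2-SVP in the gas phase is 57.7 kcal/mol above the minimum at the reactant end of the path, with N8-H6 at 1.62 Å (bond order 0.09), C6-H6 at 1.13 Å (0.85).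

B: Now I want the position of the saddle point on that same scale.

A: According to the calculation, the transition state comes at 54% of the stretch of the path in which the bonds change. In terms of bond progress, judged by how far the bond changes have come, the transition state is central.

B: What do the two bonds themselves do around there? Where does each reach its midpoint?

A: The calculation places them as follows: C6-H6 is half changed at 47% of the stretch of the path in which the bonds change, and N8-H6 is half changed at 48% of that stretch.

B: I will leave those two values as they stand. Next, look beyond the saddle point. How does H6 sit toward N8 on the product side, and what is the energy there?

A: On that side, at 74% of the stretch of the path in which the bonds change the electronic energy at B3LYP-D3(BJ)/def2-SVP in the gas phase is 74.3 kcal/mol above the minimum at the reactant end of the path, with N8-H6 at 1.09 Å (bond order 0.70), C6-H6 at 1.53 Å (0.21).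

B: That leaves my question about a stop along the way. Does the path show an intermediate or a second phase?

A: The calculation finds that the path has a single stage.

B: Then the height of the climb, at the level of the geometry.

A: For the transfer of H6 the calculation gives a barrier of 76.3 kcal/mol in electronic energy above the minimum at the reactant end of the path at B3LYP-D3(BJ)/def2-SVP in the gas phase.

B: And with the second functional on the same geometries?

A: There the calculation gives a barrier of 75.0 kcal/mol in electronic energy above the minimum at the reactant end of the path at ωB97M-V/def2-TZVP//B3LYP-D3(BJ)/def2-SVP in the gas phase.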